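I start where the forecaster started, at the drawing: `Clc1ccccc1[N:9]=[N+:2]=[N-:5].O=C1OC[CH:8]=[CH:4]1>>O=C1OC[C@H:8]2[N:9](c3ccccc3Cl)[N:2]=[N:5][C@@H:4]12`. As drawn, from left to right, this step is a 1,3-dipolar cycloaddition of an azide to an alkene. Partner A is `[N-:5]=[N+:2]=[N:9]c1ccccc1Cl`, which bears N2, N5 and N9, and partner B is `O=C1[CH:4]=[CH:8]CO1`, which bears C4 and C8. N9 carries the aryl ring with its chlorine. N2 stands in the middle of the chain, and N5 is its free end. In the ring of partner B, C4 is bonded to the carbonyl carbon and C8 to the ring methylene. Two bonds form, N9-C8 and N5-C4. C8-C4 and N9-N2 each drop to a single bond. I commit to that much from the drawing alone.

The forecaster thought of the orbitals first. It reasoned that the carbonyl next to the double bond would make that bond electron poor and lower its empty orbital. The forecaster judged that the azide would supply the filled orbital, with its largest lobe on N9. The largest lobe of the empty orbital was thought to sit on C8, the carbon remote from the carbonyl. The forecaster expected N9-C8 to be the more advanced bond, and N5-C4 should lag behind it. It expected a moderately asynchronous transition state.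

Then the barrier. The forecaster argued that the linear azide must bend appreciably and that conjugation with the arene would stabilise it further. It reasoned that the ester group would activate the ring alkene against that. From this balance the forecaster inferred one definite barrier in electronic energy above the separated molecules. The forecaster concluded that the transition state would be central, with the azide already bent.

I set that down and go to the saddle point. The calculation finds one with a single imaginary frequency of 399i cm-1. I take the bond at N9 and see N9-C8 measuring 2.05 Å at the transition state. The forecast of 2.10 Å for N9-C8 is 0.05 Å longer than the calculated value and counts as a hit. I move to the bond at N5 and see N5-C4 measuring 2.12 Å. The forecast of 2.25 Å for N5-C4 is 0.13 Å longer than the calculated value and counts as a hit. In the motion across the saddle, of the stretching of the two forming bonds in the imaginary mode, N9-C8 makes up 48%.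

How far have the bonds come? The charges are IAO charges and the bond orders are of Wiberg's kind, in the IAO basis, at B3LYP-D3(BJ)/def2-SVP. The bond order of N9-C8 at the transition state, 0.38, and that of N5-C4, 0.37, are about the same. The bonds inside the partners show C8-C4 with a bond order of 1.43 at the transition state, N9-N2 with a bond order of 1.35 and N5-N2 with a bond order of 2.12. N9-C8 has covered 40% of the way to its product bond order. N5-C4 has covered 38% of the way to its product bond order. On average the two forming bonds stand at 39% of their change in bond order. The blind forecast that the transition state would be central does not hold: the saddle point is early. I note the path as well: along the path the bonds change in one stage. The saddle point has a synchronicity of 0.98 at the transition state.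

Now the energies. Here the level is ωB97M-V/def2-TZVP//B3LYP-D3(BJ)/def2-SVP in the gas phase, energies are told in electronic energy and a barrier is measured from the separated molecules, save where something else is named. Over the whole step the calculation has a reaction energy that comes to -26.1 kcal/mol between the separate, relaxed molecules of the two sides, in electronic energy at ωB97M-V/def2-TZVP//B3LYP-D3(BJ)/def2-SVP in the gas phase. I split the climb into its parts. The 22.2 kcal/mol of electronic energy to distort partner A, the 9.1 kcal/mol of electronic energy to distort partner B and the electronic interaction energy of -19.4 kcal/mol between them add up to the barrier of 11.9 kcal/mol in electronic energy above the separated molecules at B3LYP-D3(BJ)/def2-SVP in the gas phase. I try a medium next. The barrier, counted from the separated molecules, moves by 0.8 kcal/mol on the way from the gas phase into the SMD (solvation model based on density) continuum model of acetonitrile, at B3LYP-D3(BJ)/def2-SVP, in electronic energy: the two values count as about the same. One question remains: how high is the barrier across the methods? Keeping the structures of the saddle point and of the minima on both sides as B3LYP-D3(BJ)/def2-SVP gave them, the barrier in electronic energy above the separated molecules in the gas phase is 11.9 kcal/mol at B3LYP-D3(BJ)/def2-SVP, 16.0 kcal/mol at B3LYP-D3(BJ)/def2-TZVP, 15.7 kcal/mol at M06-2X/6-311+G(d,p), 14.5 kcal/mol at M06-2X/6-31G(d) and 16.6 kcal/mol at ωB97M-V/def2-TZVP. The blind forecast of 19.0 kcal/mol for the barrier in electronic energy above the separated molecules at ωB97M-V/def2-TZVP//B3LYP-D3(BJ)/def2-SVP in the gas phase lies 2.4 kcal/mol over the calculated value.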